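At the reactant end of the path stand two molecules, `[CH:4]#[N+:7][S-:8]` and `N#CCOC(=O)[CH:3]=[CH2:2]`. In the nitrile sulfide, C4 bears one hydrogen and is joined by a triple bond to N7, which carries the formal positive charge. N7 is also bonded to S8, which carries the formal negative charge. In the alkene, C2 is a methylene end joined by a double bond to C3. C3 bears one hydrogen and the ester group, whose single-bonded oxygen carries a methylene group and then the cyano group. The right side of the step is drawn as `N#CCOC(=O)[C@@H:3]1[S:8][N:7]=[CH:4][CH2:2]1`. The step drawn here, read from left to right, is a 1,3-dipolar cycloaddition of a nitrile sulfide to an alkene.

The drawn product contains a five-membered ring of three carbons, one nitrogen and one sulfur. Two bonds form. C4-C2 is a new bond between the hydrogen-bearing carbon of the nitrile sulfide and the methylene end of the alkene. S8-C3 is a new bond between the sulfur and the carbon that bears the ester group. C4-N7 is drawn triple on the left and double on the right, and C2-C3 drops to a single bond. The ester group and the cyano group keep their drawn bonds. Along the path the bonds change in one stage.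

For the energies that come next, energies are given in electronic energy at B3LYP-D3(BJ)/def2-SVP in the gas phase, unless something else is named, and a barrier is counted from the complex of the two partners. Bond orders are Wiberg bond orders in the IAO basis.

Where does the transition state lie? The transition state comes at 29% of the stretch of the path in which the bonds change. C4-C2 and S8-C3 are the bonds to read at that place on the path. 29% into the stretch of the path in which the bonds change, the electronic energy at B3LYP-D3(BJ)/def2-SVP in the gas phase stands at 6.8 kcal/mol above the complex of the two partners; C4-C2 is 2.23 Å long (bond order 0.28), S8-C3 is 2.89 Å long (0.18). How high is the barrier? The calculation gives a barrier in electronic energy above the complex of the two partners at B3LYP-D3(BJ)/def2-SVP in the gas phase that comes to 6.8 kcal/mol, and beside it stands a barrier in electronic energy above the complex of the two partners at ωB97M-V/def2-TZVP//B3LYP-D3(BJ)/def2-SVP in the gas phase that comes to 10.7 kcal/mol. Is this transition state early or late? Judged by how far the bond changes have come at the transition state, 24% on average (under 40% early, over 60% late), the transition state is early; the per cent of the stretch says where it lies on the way, which is another measure. Its shape is s-cis: the non-reacting carbonyl group on C3 has its oxygen on the same side of its bond to C3 as the double bond C2-C3.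

Next on the path, attention goes to the pair C4 and C2 and the pair S8 and C3. 73% into the stretch of the path in which the bonds change, the electronic energy at B3LYP-D3(BJ)/def2-SVP in the gas phase stands at 17.0 kcal/mol below the complex of the two partners; C4-C2 is 1.55 Å long (bond order 0.94), S8-C3 is 2.47 Å long (0.64). The point at 73% of that stretch is not the path's end: its energy stands 21.0 kcal/mol above the minimum at the product end of the path. The calculation finds a reaction energy in electronic energy between the minima at the two ends of the path at B3LYP-D3(BJ)/def2-SVP in the gas phase that comes to -38.0 kcal/mol. For steps much like this one the more reliable ωB97M-V/def2-TZVP puts the reaction energy about 8 kcal/mol lower than B3LYP-D3(BJ)/def2-SVP does, which would make it about -46 kcal/mol for this step.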